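I start with what is drawn. The reactant is `C/[N:8]=[C:9](N)\[N:3]=[N:2]\N`, an open chain. N8 carries a methyl group and is double-bonded to C9. C9 carries an amino group and is single-bonded to N3. N3 is double-bonded to N2, and N2 carries an amino group of its own. The product is `C[n:8]1[n:2](N)[n:3][c:9]1N`. In it N8, C9, N3 and N2 make up a small ring, and all three substituents are still where they were.

Which bonds must change? N2-N8 forms. That is the only new bond, and nothing breaks. The double bonds move over. C9-N8 drops to a single bond. C9-N3 rises to a double bond. N3-N2 drops to a single bond. The reacting atoms form a ring of four atoms at the transition state.

What would one expect from the structures alone? The forecaster reasoned that the open chain is stabilised by conjugation running from the methylimine end into the triazene end. It thought that the amino group on C9 would feed electron density into that chain. The forecaster pictured the closed ring as an uncomfortable place, with the lone pairs of three neighbouring nitrogens pushed close and ring angles that trigonal atoms would dislike. It reasoned that the amino group on N2 would add lone-pair repulsion in the ring. The forecaster concluded that the product should lie high, so the barrier should be large. It inferred that the transition state would be late and would look like the ring. The forecaster expected a steady climb through twisting and bond making, so the path should run in one stage.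

Now I walk the path. I need conventions before any number. For the energies, what follows is electronic energy at B3LYP-D3(BJ)/def2-SVP in the gas phase wherever nothing else is named, with each barrier counted from the minimum at the reactant end of the path. For the bonding, the charges are IAO charges and the bond orders are of Wiberg's kind, in the IAO basis.

I look at the two ends of the chain, N2 and N8, at the start of the stretch. The calculation finds that at 3% of the stretch of the path in which the bonds change the electronic energy at B3LYP-D3(BJ)/def2-SVP in the gas phase is 26.8 kcal/mol above the minimum at the reactant end of the path, with N2-N8 at 2.48 Å (bond order 0.09).

Next I want the top. Where does it lie, and how close are the two nitrogens there? In the computed path at 59% of that stretch the energy is 45.7 kcal/mol, with N2-N8 at 2.04 Å (bond order 0.49).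

That point is the saddle. I commit to the barrier now. The optimised structures give a barrier of 45.7 kcal/mol in electronic energy above the minimum at the reactant end of the path at B3LYP-D3(BJ)/def2-SVP in the gas phase. Beside it, on the same geometries, stands a barrier of 48.2 kcal/mol in electronic energy above the minimum at the reactant end of the path at ωB97M-V/def2-TZVP//B3LYP-D3(BJ)/def2-SVP in the gas phase.

On the height: the blind forecast of 40.0 kcal/mol for the barrier in electronic energy above the minimum at the reactant end of the path at B3LYP-D3(BJ)/def2-SVP in the gas phase lies 5.7 kcal/mol under the calculated value.

Then the place of the saddle along the bond changes. The blind forecast that the transition state would be late does not hold: judged by how far the bond changes have come, the transition state is central.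

The forecast that the path would run in one stage holds: the path has a single stage.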